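Student: How high is the barrier for opening this ring by a hydrogen shift, and what does the saddle point look like?

Tutor: Let me begin with what a forecaster could see, and what was hidden from it. It was shown the two drawn structures, the list of bonds that change, the level and the medium. It was shown no number from the calculation. The reactant is `[H]/N=[C:2]1/CC(=O)[CH:5](C)[O:4]1`, a ring of five atoms, and the product is `[H]/N=[CH:2]/CC(=O)[C:5](C)=[O:4]`, an open chain. In the reactant, C2 carries the imino group and is bonded to the ring oxygen O4. On the other side of O4 sits C5, which carries a methyl group and the hydrogen H5 and has the ring ketone as its neighbour. Setting the two pictures side by side, C2-O4 breaks, C5-H5 breaks, and C2-H5 forms. In the product C5 and O4 are drawn with a double bond. The reacting atoms C2, O4, C5 and H5 make a ring of four atoms at the transition state.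

From these structures the forecaster reasoned as follows. It thought that a hydrogen shift in a four-atom arrangement should be costly, because the hydrogen would have to move in a strongly bent geometry while the carbon-oxygen bond stretches. The forecaster argued that the imino group on C2 would help that carbon to accept the hydrogen. It reasoned that the methyl group and the neighbouring ketone would support the developing carbonyl character at C5. With that relief counted in, the forecaster expected the barrier to remain high all the same. For the geometry, it expected the carbon-oxygen bond to be clearly stretched at the transition state. The forecaster pictured the bond from C5 to H5 as lengthened, with the hydrogen shared roughly evenly between the two carbons. The forecaster concluded that the transition state should be central, since it judged the oxygen cleavage advanced but the hydrogen still shared.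

Now to the calculation, geometry before energy. The saddle point has lengths of 1.83 Å for C2-H5 and 1.24 Å for C5-H5 and 2.48 Å for C2-O4 at the transition state. For the two bonds to the hydrogen, C2-H5 at the transition state, 1.83 Å, is longer than C5-H5, 1.24 Å. The hydrogen is thus shared less evenly than the forecaster pictured, and stays nearer to C5. To say how far each bond has changed we need one definition: by bond order is meant the Wiberg bond order in the IAO basis, by charge the IAO charge, at B3LYP-D3(BJ)/def2-SVP on the data set's geometries. With that in hand, C2-O4 stands at 81% of its change in bond order at the transition state, while C5-H5 stands at 28% of its change in bond order. For the new bond to hydrogen, C2-H5 stands at 18% of its change in bond order. Over the whole set, the three forming and breaking bonds have made 42% of their change in bond order on average. The calculation also gives a C5-O4 bond order of 1.29, and a synchronicity of 0.54 at the transition state. The hydrogen itself carries a charge of 0.00 e on H5 at the transition state.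

Next come the energies, and a word on convention is due: energies are given in electronic energy at B3LYP-D3/TZVP in the gas phase, unless something else is named, and a barrier is counted from the reactant as the data set optimised it on its own. Bond orders and charges are ours, at B3LYP-D3(BJ)/def2-SVP on the geometries of the RGD1 data set; the energies are that set's own, at B3LYP-D3/TZVP; the set assigned the saddle point to this reaction with a trained classifier, and it reports no path followed from it at a DFT level. The calculation gives a barrier in electronic energy at B3LYP-D3/TZVP in the gas phase (above the reactant as the data set optimised it on its own) that comes to 80.7 kcal/mol. Between the two sides it gives a reaction energy of 12.0 kcal/mol in electronic energy at B3LYP-D3/TZVP in the gas phase (between the molecules of the two sides, each as the data set optimised it on its own). For the way back, from the open chain to the ring, it gives a reverse barrier of 68.7 kcal/mol in electronic energy at B3LYP-D3/TZVP in the gas phase (above the product as the data set optimised it on its own).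

What remains is to go through the forecast item by item. On the bond from C5 to the hydrogen: the blind forecast of 1.40 Å for C5-H5 at the transition state was 0.16 Å too long. On the ring bond to oxygen: the forecast of 1.95 Å for C2-O4 was 0.53 Å too short. On the position of the saddle point: the blind forecast that the transition state would be central holds: the saddle point is central. On the height you asked about: the blind forecast of 57.0 kcal/mol for the barrier in electronic energy at B3LYP-D3/TZVP in the gas phase (above the reactant as the data set optimised it on its own) was 23.7 kcal/mol too low.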